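In `C[C:7]1(C)[CH:9]=[CH:8][C:2](c2ccc(C#N)cc2)=[CH:1][S:6]1>>C[C:7](C)=[CH:9]/[CH:8]=[C:2](/c1ccc(C#N)cc1)[CH:1]=[S:6]`, which bonds have to be made and which have to be broken, and what does each side of the step look like as drawn?

S6-C7 has to break, and it is the one link between two atoms that is gone outright; the product joins no pair of atoms that stood apart in the reactant, and its new bonds are new double bonds between neighbours. The step drawn here, read from left to right, is a six-electron ring opening of a 2H-thiopyran, in which the bond from sulfur to the saturated ring carbon breaks, to an open-chain thiocarbonyl compound with a cis middle double bond.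

Take the reactant first, `C[C:7]1(C)[CH:9]=[CH:8][C:2](c2ccc(C#N)cc2)=[CH:1][S:6]1`. It is a six-membered ring of one sulfur and five carbons. S6 has two neighbours in it, C1 and C7. C7 also bonds to C9, carries two methyl groups and has no hydrogen. The ring's double bonds are C2-C1 and C9-C8. C1, C8 and C9 carry one hydrogen each, and C2 carries a phenyl ring with a cyano group in the para position.

Now the product, `C[C:7](C)=[CH:9]/[CH:8]=[C:2](\[CH:1]=[S:6])c1ccc(C#N)cc1`, an isomer of the reactant. It is an open chain that runs S6, C1, C2, C8, C9, C7, with sulfur at one end and C7 at the other. Both ring double bonds drop to a single bond here: C2-C1 and C9-C8. S6-C1, C8-C2 and C7-C9 each rise to a double bond, which gives the chain three double bonds. S6 now has C1 as its one neighbour. C1 is the thiocarbonyl carbon, with its hydrogen, and C7 is the chain end that bears the two methyl groups.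

Electronic energies in the gas phase are used throughout; both levels are run on one set of geometries, from B3LYP-D3(BJ)/def2-SVP; reaction energies are differences between the reactant and the product, each at its lowest located minimum. At B3LYP/def2-SVP this step's reaction energy is 10.1 kcal/mol; at B3LYP-D3(BJ)/def2-SVP it is 13.6 kcal/mol; that is a shift of +3.5 kcal/mol. Among the 290 steps counted for this class, the median shift is +2.7 kcal/mol, with eight of ten between +1.4 kcal/mol and +4.0 kcal/mol; among those counted, this step lies inside that span. On a further step of the class, the class's rule gives its reaction energy at B3LYP-D3(BJ)/def2-SVP as the one at B3LYP/def2-SVP plus 2.7 kcal/mol; the margin is 1.3 kcal/mol, that span's farthest reach from its median; what the margin covers is the shift's spread among the counted steps, not the error of either level. Worked on this step, 10.1 kcal/mol plus 2.7 kcal/mol makes 12.8 kcal/mol; the value computed at B3LYP-D3(BJ)/def2-SVP is 13.6 kcal/mol; 0.8 kcal/mol apart, inside the margin.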